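`C/[N:1]=[N+:6](\C)[N-:9]c1ccccc1.CS[C:2]#[CH:5]`

A methyl group sits on N1, a second methyl group sits on N6, and a phenyl ring sits on N9 in `C/[N:1]=[N+:6](\C)[N-:9]c1ccccc1`. This molecule is an open chain of three nitrogens. N1 is double-bonded to N6, and N6 is single-bonded to N9; N6 carries a formal plus charge and N9 a formal minus charge. The partner is `CS[C:2]#[CH:5]`, an alkyne with a hydrogen at one end and a sulfur at the other. C2 and C5 are joined by a triple bond, C5 carries the hydrogen, and C2 carries the sulfur atom, which has a methyl group of its own.

The two ends of the nitrogen chain add across the alkyne. The new bond N1-C2 forms between the methyl-bearing end nitrogen and the sulfur-bearing carbon. In the same step, the new bond N9-C5 forms between the phenyl-bearing end nitrogen and the carbon with the hydrogen. N1-N6 drops to a single bond, and C2-C5 drops to a double bond. The product `CS[C:2]1=[CH:5][N:9](c2ccccc2)[N:6](C)[N:1]1C` has a new ring of five atoms, made of three nitrogens in a row and two carbons. Each of the three nitrogens now has three single bonds and no formal charge.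

The numbers of 46 reactions of our own computing, each, as drawn, a 1,3-dipolar cycloaddition of an azimine to an alkyne, stand together on a card (a summary in numbers, counted over reactions of one class) of this reaction's class; they all pair an azimine that bears methyl groups on its middle nitrogen and one end nitrogen and a group on the other, with a terminal alkyne; of each the card counts the path that bonds the substituted carbon of the alkyne to the methyl-bearing end nitrogen of the dipole; their size: 15 to 19 non-hydrogen atoms in all. At ωB97M-V/def2-TZVP//B3LYP-D3(BJ)/def2-SVP in the gas phase, all energies are electronic; a barrier counts from the separated molecules. 13.3 kcal/mol is the card's median barrier, and 10.8 kcal/mol to 17.9 kcal/mol holds eight of ten of its barriers. The card checks itself: one member is left out and estimated by the median of the rest, and so each in turn; the mean miss is 2.4 kcal/mol, and for 48% of the members the estimate comes within two kcal/mol. The other members' median gives this reaction 13.3 kcal/mol. Computed, this reaction's barrier comes to 16.2 kcal/mol. This reaction's barrier falls inside the span of eight of ten of the card's barriers. The estimate missed by 2.9 kcal/mol, too low; that is about as large as the card's mean error of 2.4 kcal/mol. At the saddle point, eight of ten of the card's reactions show N1-C2 at 2.08 Å to 2.27 Å; estimate 2.14 Å, calculation 2.13 Å; eight of ten of the card's reactions show N9-C5 at 2.05 Å to 2.25 Å; estimate 2.16 Å, calculation 2.14 Å. To within 0.03 Å the two forming bonds are equally long in the card's estimate and in the calculation alike.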